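What happens to the bonds of the ring when `C[C@H:6]1[CH:4]=[CH:7][CH2:9][N:3]=[N:8]1>>C/[CH:6]=[CH:4]/[CH:7]=[CH2:9].[N:3]#[N:8]` runs from left to right? As drawn, from left to right, this step is a retro-Diels-Alder loss of dinitrogen from a 3,6-dihydropyridazine to a diene.

Two bonds have to break, C6-N8 and C9-N3. The reactant is a six-membered ring of C6, C4, C7, C9, N3 and N8, with one double bond between N3 and N8 and another between C4 and C7. C6 is a stereocentre that carries one hydrogen and the methyl group, and C9 is a methylene carbon. N3 and N8 leave as dinitrogen, `[N:3]#[N:8]`, and N3-N8 rises to a triple bond. The four ring carbons make up the chain of the diene `[CH2:9]=[CH:7]/[CH:4]=[CH:6]/C`: C6-C4 rises to a double bond, C7-C9 rises to a double bond, and C4-C7 drops to a single bond. The new C6-C4 double bond is drawn trans, with the methyl group opposite C7.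

Barriers are heights above the reactant at its lowest located minimum; no structure was relaxed in a solvent model: each such model acts on the gas-phase geometries as they are; barriers are told in electronic energy, at B3LYP-D3(BJ)/def2-SVP. This step has a barrier of 8.4 kcal/mol in the gas phase and one of 10.3 kcal/mol in a conductor-like polarizable continuum model of acetonitrile: the change of medium shifts the barrier by +1.9 kcal/mol. Across the 345 steps counted in this class, the shift of the barrier has +1.9 kcal/mol as its median and +0.8 kcal/mol to +2.3 kcal/mol as the span of eight in ten; this step belongs to those counted and lies within that span. For a further step that belongs to this class, to get the barrier in the conductor-like model of acetonitrile, add 1.9 kcal/mol to the one in the gas phase; the margin that goes with the estimate is 1.1 kcal/mol (so far does the span reach from its median); what the margin covers is the shift's spread among the counted steps, not a model's error; at 1.1 kcal/mol the margin is over half of the median's 1.9 kcal/mol: the rule says which way the barrier shifts rather than how far. For the step at hand, 8.4 kcal/mol plus 1.9 kcal/mol gives 10.3 kcal/mol, the very value computed in the conductor-like model of acetonitrile, to the tenth; without the 1.9 kcal/mol of the rule the gap is 1.9 kcal/mol.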